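Let us start with what stands on the board. The reactant `OC[C:7]1(CO)[O:5][CH2:1]1` is a three-membered ring of C7, O5 and C1. C7 carries two hydroxymethyl groups and no hydrogen. C1 is a methylene carbon, and H1 is one of its two hydrogens. The product is `OC[CH:7](CO)[O+:5]=[CH-:1]`. O5 stays bonded to both carbons throughout. Three things must happen: C7-C1 breaks, C1-H1 breaks, and C7-H1 forms. In the product as drawn, C1 holds one hydrogen and a formal negative charge, O5 holds a formal positive charge, and C1-O5 rises to a double bond. The reacting atoms H1, C1 and C7 make a ring of three atoms at the transition state.

What would one expect from the drawings alone? The forecaster reasoned that a carbon-carbon bond and a carbon-hydrogen bond are traded for one new carbon-hydrogen bond and a partial pi interaction with oxygen. It reasoned that the hydroxymethyl groups and the lone pairs on O5 could not make up for that loss, so the product should lie high above the reactant and the barrier should be high too. The forecaster concluded that the saddle point should therefore come late and look like the product. On the sequence, the forecaster pictured the ring carbon-carbon bond stretching first, with positive character expected to build at C7. It thought that the hydrogen would move only then, as a hydride-like shift. The forecaster inferred that one transition state would govern a path in two stages, cleavage and then transfer.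

Now we walk the path. Two conventions for the board: what follows is electronic energy at B3LYP-D3(BJ)/def2-SVP in the gas phase wherever nothing else is named, with each barrier counted from the minimum at the reactant end of the path. Also, bond orders are Wiberg bond orders in the IAO basis.

We begin near the reactant end and look at where H1 stands between its two carbons and how long the ring bond is. At this level, 7% into the stretch of the path in which the bonds change, the energy at B3LYP-D3(BJ)/def2-SVP stands at 49.0 kcal/mol; C7-H1 is 1.88 Å long (bond order 0.02), C1-H1 is 1.11 Å long (0.90), C7-C1 is 1.76 Å long (0.86).

Next we ask where the top of the climb lies. At this level, the transition state comes at 62% of the stretch of the path in which the bonds change. For the height the calculation gives a barrier of 83.3 kcal/mol in electronic energy above the minimum at the reactant end of the path at B3LYP-D3(BJ)/def2-SVP in the gas phase, and beside it a barrier of 80.6 kcal/mol in electronic energy above the minimum at the reactant end of the path at ωB97M-V/def2-TZVP//B3LYP-D3(BJ)/def2-SVP in the gas phase. On the height, the blind forecast of 62.0 kcal/mol for the barrier in electronic energy above the minimum at the reactant end of the path at B3LYP-D3(BJ)/def2-SVP in the gas phase came out 21.3 kcal/mol too low. On the position, the blind forecast that the transition state would be late holds: the saddle point is late.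

How do the bonds stand relative to each other at the saddle point? The calculation says that at the transition state, C7-H1 and C7-C1 are about equally far along, and C1-H1 and C7-H1 are about equally far along at the transition state. On the sequence, the blind forecast that C7-C1 would change before C7-H1 along the path stays open: the calculation does not settle it. On the shape of the path, the forecast that the path would run in two stages does not hold: the path runs in one stage.

Finally we go to the product end and look at the same three distances again, with H1 and the two carbons in view. At this level, 97% into the stretch of the path in which the bonds change, the energy at B3LYP-D3(BJ)/def2-SVP stands at 80.2 kcal/mol; C7-H1 is 1.11 Å long (bond order 0.87), C1-H1 is 1.96 Å long (0.04), C7-C1 is 2.10 Å long (0.15).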